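`O=[C:6]=[CH:1]F.COC(OC)[CH:8]=[O:2]>>COC(OC)[C@H:8]1[C@@H:1](F)[C:6](=O)[O:2]1`

`O=[C:6]=[CH:1]Br.COC(OC)[CH:8]=[O:2]>>COC(OC)[C@@H:8]1[C@H:1](Br)[C:6](=O)[O:2]1`

Read from left to right, both reactions drawn here are of one class: each is a [2+2] cycloaddition of a ketene with a carbonyl compound to a beta-lactone.

The single change between the two structures is the group on C1: a fluorine atom in the fluoro member, a bromine atom in the bromo member. In each ketene, the terminal oxygen is double-bonded to C6, C6 is double-bonded to C1, and C1 carries one hydrogen and the halogen. The carbonyl partner is the same aldehyde in both members: C8 carries one hydrogen, is double-bonded to O2, and is attached to a carbon bearing two methoxy groups. In both reactions two bonds form: C1-C8 joins the halogen-bearing ketene carbon to the aldehyde carbon, and C6-O2 joins the carbonyl carbon of the ketene to the aldehyde oxygen. C1-C6 drops to a single bond, and C8-O2 drops to a single bond. The halogen stands directly on a reacting atom: C1 is one end of the new C1-C8 bond. Each product is a beta-lactone, a four-membered cyclic ester. Its ring atoms are C1, C6, O2 and C8; C6 carries the remaining carbonyl oxygen, C1 the halogen, and C8 the dimethoxymethyl group.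

No lower barrier is named where the two lie within 1.0 kcal/mol; the kind of energy and the medium stay the same throughout: electronic energy, in the gas phase; for either member a barrier is the height above the separated molecules; both levels are asked on one set of geometries, optimised at B3LYP-D3(BJ)/def2-SVP.

The fluoro member's barrier stands at 6.9 kcal/mol and the bromo member's at 15.5 kcal/mol at B3LYP-D3(BJ)/def2-SVP; the gap is 8.6 kcal/mol, and the lower barrier is the fluoro member's.

For the fluoro member the barrier at B3LYP-D3(BJ)/def2-TZVP is 9.8 kcal/mol, for the bromo member it is 17.8 kcal/mol; the gap is 8.0 kcal/mol, and the lower barrier is the fluoro member's.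

Set against B3LYP-D3(BJ)/def2-SVP, B3LYP-D3(BJ)/def2-TZVP moves the fluoro member's barrier by +2.9 kcal/mol and the bromo member's by +2.3 kcal/mol; with its sign, as the bromo member's barrier less the fluoro member's, the gap reads +8.6 kcal/mol and then +8.0 kcal/mol: a move of 0.6 kcal/mol.

For the 461 pairs counted in this class, which 357 reactions make up, a gap moves by 0.4 kcal/mol in the median where a barrier moves by 2.8 kcal/mol (sizes alone), and by 0.8 kcal/mol or less in eight pairs of ten; where the gap is called at B3LYP-D3(BJ)/def2-SVP, in 338 pairs, the order holds at B3LYP-D3(BJ)/def2-TZVP in 323, turns in none and is too close to call in 15; the count holds this pair too.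

Should a further pair of this class come up, carry the gap over from B3LYP-D3(BJ)/def2-SVP to B3LYP-D3(BJ)/def2-TZVP unchanged and allow 0.8 kcal/mol, which covers eight cases of ten; against a gap's 0.4 kcal/mol, a barrier's own median move is 2.8 kcal/mol: twice as much or more; none of these numbers says how accurate either level is.

For this pair the gap's move is 0.6 kcal/mol: within the 0.8 kcal/mol of eight in ten; and the order stands: the lower barrier is the fluoro member's at B3LYP-D3(BJ)/def2-SVP and at B3LYP-D3(BJ)/def2-TZVP.

How often such an estimate holds was counted on some computed cases of the class; for further cases it may hold less often.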